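Start at the reactant end, with every bond still as drawn. The reactant is `[H]/[O+]=[N:5]/[N:7]([C:9](=C)C)[CH2-:3]`. N7 carries three things: the methylene carbon C3, which bears the formal negative charge; the nitrogen N5, which is doubly bonded to a protonated, formally positive oxygen; and C9, the substituted carbon of an isopropenyl group. The product is `C=[C:9](C)[N:5](O)[N:7]=[CH2:3]`. There the isopropenyl group hangs on N5, which now also holds a plain hydroxyl group, and N7 is drawn with a double bond to C3. Both formal charges are gone.

Reading the two drawings against each other, the job is a shift of one carbon group from one nitrogen to its neighbour. N5-C9 forms. C9-N7 breaks. C3-N7 rises to a double bond. The isopropenyl carbon-carbon double bond and the methyl group are drawn the same on both sides.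

That leaves several things open. Where do the atoms stand at the start of the stretch in which the bonds change, and what has been paid in energy by then? Where along that stretch does the top of the hill lie, and how high is it? And is the migrating carbon held by both nitrogens at the top, or by one of them?

Two conventions are needed to follow the path. On the energies, what follows is electronic energy at B3LYP-D3(BJ)/def2-SVP in the gas phase wherever nothing else is named, with each barrier counted from the minimum at the reactant end of the path. On the bonds, by bond order is meant the Wiberg bond order in the IAO basis.

Look at C9 and its two nitrogen neighbours at the beginning of the stretch. In the calculation, at 1% of the stretch of the path in which the bonds change the electronic energy at B3LYP-D3(BJ)/def2-SVP in the gas phase is 21.1 kcal/mol above the minimum at the reactant end of the path, with N5-C9 at 2.12 Å (bond order 0.06), C9-N7 at 1.47 Å (0.91).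

The next thing to find is the summit. According to the computed path, the transition state comes at 50% of the stretch of the path in which the bonds change. The grip of each nitrogen on C9 is the thing to watch there: at 50% of the stretch of the path in which the bonds change the electronic energy at B3LYP-D3(BJ)/def2-SVP in the gas phase is 44.7 kcal/mol above the minimum at the reactant end of the path, with N5-C9 at 1.82 Å (bond order 0.46), C9-N7 at 1.69 Å (0.55). As to which of the two bonds has come further, at the transition state, N5-C9 and C9-N7 are about equally far along. Taking the whole route, along the path the bonds change in one stage.

How high is that summit for someone who wants to know whether the shift is within reach? The path's own level of geometry yields a barrier of 44.7 kcal/mol in electronic energy above the minimum at the reactant end of the path at B3LYP-D3(BJ)/def2-SVP in the gas phase. A single-point check on the same structures returns a barrier of 44.3 kcal/mol in electronic energy above the minimum at the reactant end of the path at ωB97M-V/def2-TZVP//B3LYP-D3(BJ)/def2-SVP in the gas phase.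

Now go past the top toward the product and look once again at C9 between N5 and N7. On that side of the hill, at 74% of the stretch of the path in which the bonds change the electronic energy at B3LYP-D3(BJ)/def2-SVP in the gas phase is 30.7 kcal/mol above the minimum at the reactant end of the path, with N5-C9 at 1.68 Å (bond order 0.76), C9-N7 at 1.91 Å (0.18).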